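The reactant side holds two molecules: a conjugated diene with a methyl group at one end and a chlorine at the other, and an aldehyde that bears an isopropyl group. The whole change, with labels on the reacting atoms, is `C/[CH:8]=[CH:5]/[CH:4]=[CH:1]/Cl.CC(C)[CH:2]=[O:6]>>CC(C)[C@@H:2]1[C@@H:8](C)[CH:5]=[CH:4][C@@H:1](Cl)[O:6]1`. Two bonds form, C8-C2 and C1-O6, and the product as drawn is a six-membered ring with one oxygen in it.

Where the path begins, the two partners lie side by side in one complex.

The IAO charges on the labelled atoms, at B3LYP-D3(BJ)/def2-SVP, in e, each at the reactant end of the path, at the transition state and at the product end: C8 -0.11, -0.14, -0.11; C5 -0.15, -0.09, -0.12; C4 -0.16, -0.18, -0.17; C1 -0.15, 0.00, 0.12; C2 0.28, 0.15, 0.10; O6 -0.39, -0.45, -0.36.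

C2 is the carbonyl carbon of the aldehyde, with the isopropyl group on one side and the oxygen O6 on the other. In the calculation, on the way to the transition state C2 has become more negative by 0.13 e: the largest such shift among the labelled atoms.

C1 is the diene carbon that carries the chlorine, and in the product it is bonded to the ring oxygen as well. For this end of the diene, on the way to the transition state C1 has become more positive by 0.15 e: the largest such shift among the labelled atoms.

Bond by bond, the Wiberg order (IAO basis, at B3LYP-D3(BJ)/def2-SVP) at the reactant end of the path, the transition state, the product end: C8-C2 0.01, 0.48, 0.98; C1-O6 0.01, 0.37, 1.06; C5-C4 1.10, 1.46, 1.89; C8-C5 1.84, 1.37, 1.01; C4-C1 1.83, 1.39, 1.03; C2-O6 1.90, 1.40, 0.91.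

A synchronicity of 1 would mean that the bonds that form or break (C8-C2 and C1-O6) have all gone through the same share of their change in bond order at the transition state; it is 0.83, and the bonds that only change their order are not counted in it.

In the mode that belongs to the single imaginary frequency of 548i cm-1 at the transition state, C8-C2 has the largest share of the stretching of the two forming bonds: 60%.

The Wiberg orders of an atom's own changing bonds, summed at the reactant end of the path, then at the transition state, then at the product end: C2 (C8-C2 and C2-O6): 1.91, 1.88, 1.89, with less than 0.10 between the three; C1 (C1-O6 and C4-C1): 1.84, 1.76, 2.09, with a value at the transition state that is neither its lowest nor its highest by as much as 0.10.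

At the exo transition state the reacting atoms form a ring of six atoms, which runs from the carbonyl group through the four diene carbons. For the closing of this ring by the diene and the aldehyde the computed path has a barrier of 28.1 kcal/mol in electronic energy above the separated molecules at ωB97M-V/def2-TZVP//B3LYP-D3(BJ)/def2-SVP in the gas phase.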